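Start with what sits on the reacting atoms in the two drawings, `COC(=O)c1ccc(/[CH:6]=[CH:9]\[CH2:4][O:3][C:2]#[N:8])cc1>>COC(=O)c1ccc([C@@H:6]([CH:9]=[CH2:4])[N:8]=[C:2]=[O:3])cc1` for the 4-(methoxycarbonyl)phenyl member and `CC(C)O/[CH:6]=[CH:9]\[CH2:4][O:3][C:2]#[N:8]>>CC(C)O[C@@H:6]([CH:9]=[CH2:4])[N:8]=[C:2]=[O:3]` for the isopropoxy member. In both, O3 carries the cyano group, C4 is a methylene end, and C9 and C6 are the two alkene carbons. O3-C4 breaks and N8-C6 forms, through a ring of six atoms at the transition state. C4-C9 and C2-O3 rise to double bonds, C9-C6 drops to a single bond, and C2-N8 drops from a triple to a double bond. One group is changed, and it sits directly on C6, the atom that gains the new bond to nitrogen. In one member C6 bears an aromatic ring with the ester group opposite the point of attachment. In the other C6 bears the oxygen of an isopropoxy group.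

The forecaster pictured positive charge on the allyl part at the transition state. It reasoned that the isopropoxy oxygen would feed a lone pair into that charge at C6. The ester group was expected to pull electron density out of the aromatic ring, so the ring should stabilise that charge poorly. The forecaster concluded that the isopropoxy member would have the lower barrier, and it guessed a size for the gap.

What follows is electronic energy at ωB97M-V/def2-TZVP on geometries from B3LYP-D3(BJ)/def2-SVP in the gas phase, with each barrier counted from the reactant at its lowest located minimum, wherever nothing else is named. On the order of the two members, the blind forecast that the isopropoxy member would have the lower barrier holds: the barrier in electronic energy above the reactant at its lowest located minimum at ωB97M-V/def2-TZVP//B3LYP-D3(BJ)/def2-SVP in the gas phase for the isopropoxy member, 13.1 kcal/mol, is lower than that for the 4-(methoxycarbonyl)phenyl member, 19.6 kcal/mol. The blind forecast of 4.0 kcal/mol for the gap by which the isopropoxy member would lie below the other, both barriers taken in electronic energy above the reactant at its lowest located minimum at ωB97M-V/def2-TZVP//B3LYP-D3(BJ)/def2-SVP in the gas phase, came out 2.5 kcal/mol too small. With the 4-(methoxycarbonyl)phenyl group on C6 in place of the isopropoxy group, the barrier in electronic energy above the reactant at its lowest located minimum at ωB97M-V/def2-TZVP//B3LYP-D3(BJ)/def2-SVP in the gas phase of the 4-(methoxycarbonyl)phenyl member lies 6.5 kcal/mol above that of the isopropoxy member.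

Now the two transition states, where the bond orders are of Wiberg's kind, in the IAO basis and the charges are IAO charges, at B3LYP-D3(BJ)/def2-SVP. How far has N8-C6, the new bond at the changed carbon, come? The share of its change in bond order that N8-C6 has made at the transition state of the 4-(methoxycarbonyl)phenyl member, 15%, is larger than that at the transition state of the isopropoxy member, 9%. The two ends of that bond come next. The charge on C6 at the transition state of the 4-(methoxycarbonyl)phenyl member, -0.01 e, is more negative than that at the transition state of the isopropoxy member, 0.19 e, and the charge on N8 at the transition state of the isopropoxy member, -0.46 e, is more negative than that at the transition state of the 4-(methoxycarbonyl)phenyl member, -0.42 e. The oxygen on the other side of the ring shows O3 with a charge of -0.41 e at the transition state of the isopropoxy member and O3 with a charge of -0.39 e at the transition state of the 4-(methoxycarbonyl)phenyl member.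

Then comes the bond that breaks. The two members are about the same in the share of its change in bond order that O3-C4 has made and the charge on C4, all at the transition state. Within each member, the two bonds can be set against each other. O3-C4 is further along than N8-C6 at the transition state of the isopropoxy member, and at the transition state of the 4-(methoxycarbonyl)phenyl member, O3-C4 is further along than N8-C6. As to the place of the saddle point on the path, the transition state is early in both members.

At the product end of the step, the reaction energy in electronic energy between the reactant and the product, each at its lowest located minimum at ωB97M-V/def2-TZVP//B3LYP-D3(BJ)/def2-SVP in the gas phase for the 4-(methoxycarbonyl)phenyl member, -25.0 kcal/mol, is lower than that for the isopropoxy member, -23.0 kcal/mol. On the geometry calculations alone, the barrier in electronic energy above the reactant at its lowest located minimum at B3LYP-D3(BJ)/def2-SVP in the gas phase for the isopropoxy member, 9.3 kcal/mol, is lower than that for the 4-(methoxycarbonyl)phenyl member, 14.8 kcal/mol.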